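The reactant end of the path holds two molecules, and the reaction as drawn is `C[CH:7]=[N+:9]=[N-:8].COC[C:6](C)=[CH2:2]>>COC[C@@:6]1(C)[C@@H:7](C)[N:9]=[N:8][CH2:2]1`. The step drawn here, read from left to right, is a 1,3-dipolar cycloaddition of a diazo compound to an alkene. In the diazo compound, C7 carries a methyl group and one hydrogen and is double-bonded to N9, and N9 is double-bonded in turn to the terminal N8. Formally, N9 bears the positive charge and N8 the negative one. In the alkene, C6 carries a methyl group and a methoxymethyl group and is double-bonded to C2, a methylene end. Each molecule thus offers two ends: C7 and N8 on the one side, C6 and C2 on the other. In the product, C7 is bonded to C6 and N8 to C2, so two new bonds form: C7-C6 and N8-C2. The atoms C6, C7, N9, N8 and C2 make up a ring of five atoms in the product. C7-N9 drops to a single bond, and C6-C2 drops to a single bond. N9 and N8 stand joined by a double bond on both sides of the drawing. C6 and C7 are stereocentres in the product, each with four different groups.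

The numbers along the path need a common footing. Unless the sentence names something else, read every energy as electronic energy at B3LYP-D3(BJ)/def2-SVP in the gas phase and every barrier as measured from the complex of the two partners. Bond orders are Wiberg bond orders in the IAO basis. The atoms to look at on the climb are the pairs C7 and C6, N8 and C2. The point at 24% of the stretch of the path in which the bonds change has an electronic energy at B3LYP-D3(BJ)/def2-SVP in the gas phase of 15.0 kcal/mol above the complex of the two partners, with 2.50 Å for C7-C6 (bond order 0.14), 2.41 Å for N8-C2 (0.14). Where does the transition state lie? The transition state lies at 43% of the stretch of the path in which the bonds change. How high does it stand? The computed climb comes out as a barrier of 18.4 kcal/mol above the complex of the two partners, in electronic energy at B3LYP-D3(BJ)/def2-SVP in the gas phase, and next to that stands a barrier of 20.8 kcal/mol above the complex of the two partners, in electronic energy at ωB97M-V/def2-TZVP//B3LYP-D3(BJ)/def2-SVP in the gas phase. Is this transition state early or late? Early or late is judged here by the bond orders: on average the two forming bonds have come 34% of their way at the transition state (early under 40%, late over 60%), which makes it early; the place on the way, in per cent of the stretch, is a second measure. Which of C7-C6 and N8-C2 has come further at this transition state? At the transition state, C7-C6 and N8-C2 are about equally far along. Do these two bonds change together or one after the other? Along the path C7-C6 and N8-C2 change together. Bond by bond, C7-C6 is half changed at 53% of the stretch of the path in which the bonds change, and N8-C2 is half changed at 55% of that stretch. The path runs in one stage.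

The atoms to look at again are C7, C6, N8 and C2. The point at 75% of the stretch of the path in which the bonds change has an electronic energy at B3LYP-D3(BJ)/def2-SVP in the gas phase of 4.1 kcal/mol above the complex of the two partners, with 1.92 Å for C7-C6 (bond order 0.76), 1.88 Å for N8-C2 (0.74). The path goes on beyond the point at 75% of that stretch: the energy there is still 30.5 kcal/mol above the minimum at the product end of the path. The step has a -26.4 kcal/mol reaction energy between the minima at the two ends of the path, in electronic energy at B3LYP-D3(BJ)/def2-SVP in the gas phase. This step's reaction energy is better taken from ωB97M-V/def2-TZVP, which on the same geometries gives -33.9 kcal/mol.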